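The reaction as drawn for the methyl member is `C/[N+:7]([CH2-:1])=[CH:8]\C.CS[C:4]#[C:6]C>>CS[C:4]1=[C:6](C)[CH2:1][N:7](C)[C@H:8]1C`. The ylide `[CH2-:1]/[N+:7](C)=[CH:8]/C` has N7 flanked by the methylene end C1 and by C8, and N7 carries a methyl group. C8 bears a hydrogen and the group that varies, here a methyl group. In the vinyl member `C=C/[CH:8]=[N+:7](/[CH2-:1])C` that same atom bears a vinyl group. The partner `C[C:6]#[C:4]SC` is common to both members: its C4 carries the methylthio group, and its C6 a methyl group. Two bonds form, C8-C4 and C1-C6, and they close a five-membered ring. The change sits directly on an atom that gains a bond.

The forecaster reasoned that a vinyl group at C8 extends the conjugated system of the ylide. A methyl group there would act as a weak inductive donor. The forecaster expected part of the vinyl conjugation to be lost as C8 bonds to C4. The vinyl ylide should undergo a larger distortion on the way to the transition state. The forecaster concluded that the methyl member would have the lower barrier, and it guessed a size for the gap.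

The setting, unless another is named: electronic energy, ωB97M-V/def2-TZVP//B3LYP-D3(BJ)/def2-SVP, the gas phase, with a barrier measured from the separated molecules. On the direction of the effect, the blind forecast that the methyl member would have the lower barrier holds: the barrier in electronic energy above the separated molecules at ωB97M-V/def2-TZVP//B3LYP-D3(BJ)/def2-SVP in the gas phase for the vinyl member, -0.4 kcal/mol, is higher than that for the methyl member, -3.5 kcal/mol. As for its size, the blind forecast of 1.5 kcal/mol for the gap by which the methyl member would lie below the other, both barriers taken in electronic energy above the separated molecules at ωB97M-V/def2-TZVP//B3LYP-D3(BJ)/def2-SVP in the gas phase, came out 1.6 kcal/mol too small, which counts as a hit. In the calculation, the barrier in electronic energy above the separated molecules at ωB97M-V/def2-TZVP//B3LYP-D3(BJ)/def2-SVP in the gas phase of the methyl member lies 3.1 kcal/mol below that of the vinyl member.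

The transition states come next. The transition state is early in both members. The bond orders are of Wiberg's kind, in the IAO basis, at B3LYP-D3(BJ)/def2-SVP. The changed group stands on C8. The next bond to ask about is C8-C4. The two members are about the same in the C8-C4 distance and the share of its change in bond order that C8-C4 has made, all at the transition state.

The bond at the other ylide end is C1-C6, where the methylene carbon meets the carbon bearing the alkyne's methyl group. C1-C6 at the transition state of the vinyl member, 2.36 Å, is shorter than that bond at the transition state of the methyl member, 2.53 Å. In terms of bond order, the share of its change in bond order that C1-C6 has made at the transition state of the methyl member, 15%, is smaller than that at the transition state of the vinyl member, 22%. Each member's two new bonds can now be read side by side. For the methyl member, C1-C6 at the transition state of the methyl member, 2.53 Å, is shorter than C8-C4, 2.71 Å, and at the transition state of the methyl member, C1-C6 and C8-C4 are about equally far along. For the vinyl member, C8-C4 at the transition state of the vinyl member, 2.69 Å, is longer than C1-C6, 2.36 Å.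

Both steps end in a ring with a carbon-carbon double bond between C4 and C6, drawn as `CSC1=C(C)CN(C)[C@H]1C` and `C=C[C@@H]1C(SC)=C(C)CN1C`. Comparing the two, the reaction energy in electronic energy between the separate, relaxed molecules of the two sides at ωB97M-V/def2-TZVP//B3LYP-D3(BJ)/def2-SVP in the gas phase for the vinyl member, -83.8 kcal/mol, is higher than that for the methyl member, -91.9 kcal/mol.

How does the barrier go with the C1-C6 distance at the transition state?

In this pair the lower barrier in electronic energy above the separated molecules at ωB97M-V/def2-TZVP//B3LYP-D3(BJ)/def2-SVP in the gas phase goes with the longer C1-C6 distance at the transition state.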